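The forecaster pictured `c1cccc(c1C(F)F)-c1oc(/C=C2/C(=NN(C2=O)[c:2]2ccc(C(O)=O)[cH:5][cH:4]2)C)cc1.[CH3:6]>>o1c(-c2c(C(F)F)cccc2)ccc1/C=C1/C(C)=NN([C:2]2C=CC(C(O)=O)=[CH:5][C@@H:4]2[CH3:6])C1=O` as a methyl radical attacking an aromatic ring.

As drawn, the step is an addition of a small carbon radical to a carbon of a six-membered aromatic ring.

What do the drawn structures fix? The substrate carries a six-membered aromatic ring with a carboxyl group on the carbon para to C2. C2 is bonded to a nitrogen of the five-membered ring, and C4 is its ring neighbour. C6 is the carbon of the methyl radical. One bond forms, C4-C6. In the drawn product C4 bears the methyl group and its hydrogen, C2-C4 and C4-C5 each drop to a single bond, and C2 is the radical centre.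

What would the attack cost? The forecaster reasoned that the ring would give up its aromatic stabilisation. It expected the new sigma bond to repay part of that cost. It also expected delocalisation of the unpaired electron over five carbons to help.

Would the substituents help? The forecaster mistakenly argued that the carboxyl group could delocalise the spin into its carbonyl, though that group sits meta to the attacked C4, on a nodal carbon of the resulting radical. It thought that the nitrogen lone pair could stabilise an adjacent radical centre at C2. It judged the ring somewhat electron-poor, which should suit the mildly nucleophilic methyl radical. The large conjugated system should add some dispersion attraction at the saddle point. The forecaster concluded that the barrier should lie below the value for plain benzene.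

How long should the forming bond be? The forecaster expected an early transition state for this radical addition. The forming C4-C6 bond should be long there.

What stands behind the values that come next? Turning to the calculation, energies are gas-phase electronic energy, counted from the separate molecules. The neural network potential OrbMol v2 produced energies and structures.

What is the barrier? The methyl radical meets an 8.1 kcal/mol barrier. The blind forecast of 6.0 kcal/mol for the barrier lay 2.1 kcal/mol too low. The path started from a single initial conformer.

And the energy of the whole step? The addition comes to a reaction energy of -17.0 kcal/mol, between the separated, relaxed molecules of the two sides.

What happens to the ring bonds at the attacked carbon? On one side of C4 the structures show C2-C4 at 1.40 Å at the path's reactant end, C2-C4 at 1.42 Å in the transition structure and C2-C4 at 1.50 Å in the path's last minimum. On the other side they show C4-C5 of length 1.38 Å at the path's reactant end, C4-C5 at 1.41 Å in the transition structure and C4-C5 at 1.50 Å at the product end of the path.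

What of the new bond itself? The optimised product has a C4-C6 separation of 1.55 Å at the path's end, and the saddle point shows C4-C6 measuring 2.19 Å at the saddle. The guess of 2.29 Å for C4-C6 ended up 0.10 Å too long. The potential approximates ωB97M-V in def2-TZVPD. To match DFT on steps of this kind, the energy of the separated reactants was raised by four tenths of a kcal/mol.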